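`CC(=O)c1ccc(-c2ccc(-[c:3]3[n:7][s:9][c:6](=O)[o:8]3)o2)cc1`

The bonds to account for are C3-O8, S9-C6, C3-N7 and C6-O8, all labelled in the reaction as drawn: `CC(=O)c1ccc(-c2ccc(-[c:3]3[n:7][s:9][c:6](=O)[o:8]3)o2)cc1>>CC(=O)c1ccc(-c2ccc([C:3]#[N+:7][S-:9])o2)cc1.O=[C:6]=[O:8]`. As drawn, from left to right, this step is a loss of carbon dioxide from a 1,3,4-oxathiazol-2-one to a nitrile sulfide. Two of these bonds break: C3-O8 and S9-C6. Both lie in the five-membered ring of the reactant, `CC(=O)c1ccc(-c2ccc(-[c:3]3[n:7][s:9][c:6](=O)[o:8]3)o2)cc1`, which runs from C3 through N7, S9, C6 and O8 and back to C3. C3 stands between N7 and O8 and carries the one substituent of that ring, a furan ring joined through a carbon next to the furan oxygen. C6 is the carbonyl carbon of the ring: it stands between S9 and O8 and bears an exocyclic oxygen. The other carbon next to the furan oxygen bears a benzene ring, and the position para to that link holds an acetyl group. The furan ring, the benzene ring and the acetyl group stand unchanged in the products. N7 and S9 stay joined on both sides of the reaction, and the reactant carries no formal charge. The larger product, `CC(=O)c1ccc(-c2ccc([C:3]#[N+:7][S-:9])o2)cc1`, has an open chain in place of the five-membered ring: C3 bears the furan ring and a triple bond to N7, N7 carries a formal positive charge, and S9 is terminal with a formal negative charge. The second product, `O=[C:6]=[O:8]`, holds C6, O8 and the exocyclic oxygen, with C6-O8 drawn as a double bond. Barriers from the reactant at its lowest located minimum, in electronic energy, in the gas phase, on geometries optimised at B3LYP-D3(BJ)/def2-SVP. From B3LYP-D3(BJ)/def2-SVP to ωB97M-V/def2-TZVP this step's barrier goes from 35.3 kcal/mol to 43.7 kcal/mol: by +8.4 kcal/mol. That move has a median of +7.5 kcal/mol in its class (97 steps computed alike) and runs from +6.5 kcal/mol to +8.0 kcal/mol in eight of ten: this step lies over the upper end of that span. For a next step of this class computed alike: add the class's median to the barrier at B3LYP-D3(BJ)/def2-SVP and allow for 1.0 kcal/mol: so near the sum came to the barrier at ωB97M-V/def2-TZVP in eight of ten or more of these steps. Tried on this step: 42.8 kcal/mol expected, 43.7 kcal/mol found at ωB97M-V/def2-TZVP: off by 0.9 kcal/mol, inside the allowance.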